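`FC(F)[C:5]#[N+:2][S-:7].C1C[C:6](=[O:1])C1`

Look first at what sits around the reacting atoms. C5 carries a difluoromethyl group and is drawn with a triple bond to N2, and N2 holds S7 at the end of the chain, with a plus charge on N2 and a minus charge on S7. The other partner is a plain ketone in a four-membered ring: C6 is the carbonyl carbon, flanked by two ring methylene groups, and O1 is its oxygen. The reaction as drawn is `FC(F)[C:5]#[N+:2][S-:7].C1C[C:6](=[O:1])C1>>FC(F)[C:5]1=[N:2][S:7][O:1][C:6]12CCC2`. As drawn, from left to right, this step is a 1,3-dipolar cycloaddition of a nitrile sulfide to a carbonyl group. This way round is one of two ways in which these two partners could add; calculation alone does not settle which way such partners take in an experiment.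

Reading the drawing across, C5-C6 forms and S7-O1 forms. C6-O1 drops to a single bond, and C5-N2 is drawn triple on the left and double on the right. The product has a new five-membered ring holding nitrogen, sulfur and oxygen, and that ring shares one carbon with the four-membered ring. Anyone planning this reaction wants a figure for the climb to the saddle point. How high is it? Counted from where? How far does it move when the method changes?

To put a number on it, the level is ωB97M-V/def2-TZVP//B3LYP-D3(BJ)/def2-SVP in the gas phase, the energies are given in electronic energy and a barrier is counted from the separated molecules, unless something else is named. The calculation gives a barrier of 18.1 kcal/mol at ωB97M-V/def2-TZVP//B3LYP-D3(BJ)/def2-SVP in the gas phase, in electronic energy, above the separated molecules. That starting point is two molecules with nothing between them. The path has a second one: the minimum at its reactant end, where the two partners already sit as a pair. From there the same saddle point carries a barrier of 20.1 kcal/mol at ωB97M-V/def2-TZVP//B3LYP-D3(BJ)/def2-SVP in the gas phase, in electronic energy, above the complex of the two partners.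

How far apart do the two starting points lie with the method that built the geometries? Counted from the complex of the two partners the barrier in electronic energy at B3LYP-D3(BJ)/def2-SVP in the gas phase is 5.7 kcal/mol higher than counted from the separated molecules. Keep basis-set superposition in mind: with a double-zeta basis, partners that sit close use each other's basis functions, so the complex and the saddle point both come out a few kcal/mol too low relative to the separated molecules.

What happens when the structures stay put and only the method that prices them changes? The barrier in electronic energy above the separated molecules in the gas phase, always with the saddle point and the minima on both sides as optimised at B3LYP-D3(BJ)/def2-SVP, comes to 12.0 kcal/mol at B3LYP-D3(BJ)/def2-SVP, 12.3 kcal/mol at B3LYP-D3(BJ)/6-31G(d), 16.4 kcal/mol at ωB97X-D/def2-SVP, 20.6 kcal/mol at ωB97X-D/def2-TZVP and 18.1 kcal/mol at ωB97M-V/def2-TZVP. Taken one at a time, set against B3LYP-D3(BJ)/def2-SVP, B3LYP-D3(BJ)/6-31G(d)//B3LYP-D3(BJ)/def2-SVP moves the barrier, counted from the separated molecules, by 0.3 kcal/mol: the two values count as about the same; both barriers are in electronic energy in the gas phase. Next, set against B3LYP-D3(BJ)/def2-SVP, ωB97X-D/def2-SVP//B3LYP-D3(BJ)/def2-SVP raises the barrier, counted from the separated molecules, by 4.4 kcal/mol; both barriers are in electronic energy in the gas phase. Then, set against B3LYP-D3(BJ)/def2-SVP, ωB97X-D/def2-TZVP//B3LYP-D3(BJ)/def2-SVP raises the barrier, counted from the separated molecules, by 8.6 kcal/mol; both barriers are in electronic energy in the gas phase.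

That leaves where the step ends up, at the ring product. The step has a reaction energy of -16.6 kcal/mol at B3LYP-D3(BJ)/def2-SVP in the gas phase, in electronic energy, between the minima at the two ends of the path. The step shows a reaction energy of -30.3 kcal/mol at ωB97M-V/def2-TZVP//B3LYP-D3(BJ)/def2-SVP in the gas phase, in electronic energy, between the minima at the two ends of the path.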